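Start with what sits on the reacting atoms in `Fc1ccccc1[C:3]#[N+:8][S-:4].C[Se][CH:9]=[CH2:6]>>C[Se][C@@H:9]1[S:4][N:8]=[C:3](c2ccccc2F)[CH2:6]1`. C3 carries a benzene ring with fluorine on the ortho position, and it is triply bonded to N8. N8 bears a formal positive charge and holds S4, which bears a formal negative charge. On the alkene, C9 carries a selenium atom with a methyl group on it, while C6 is a bare methylene end.

As drawn, from left to right, this step is a 1,3-dipolar cycloaddition of a nitrile sulfide to an alkene.

C3-C6 and S4-C9 are the new bonds, C3-N8 drops to a double bond, and C6-C9 drops to a single bond. The product holds a five-membered ring with sulfur and nitrogen joined to each other.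

The forecaster judged the dipole to be reactive and the selenium donor to make the alkene a good partner. It expected that pairing to keep the barrier down. The forecaster reasoned that the step should run downhill. It argued that two pi bonds would be traded for two new sigma bonds. It expected the product's carbon-nitrogen double bond to be conjugated with the aryl ring.

Now for the height of the climb, with one convention set down: unless something else is named, an energy here is an electronic energy at ωB97M-V/def2-TZVP on geometries from B3LYP-D3(BJ)/def2-SVP in the gas phase, and a barrier is counted from the separated molecules. For the saddle point of this step, the calculation finds a 9.3 kcal/mol barrier in electronic energy above the separated molecules at ωB97M-V/def2-TZVP//B3LYP-D3(BJ)/def2-SVP in the gas phase. On that height, the blind forecast of 10.0 kcal/mol for the barrier in electronic energy above the separated molecules at ωB97M-V/def2-TZVP//B3LYP-D3(BJ)/def2-SVP in the gas phase was 0.7 kcal/mol too high, which counts as a hit.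

The same saddle point can be quoted in other kinds of energy. Next comes a 10.0 kcal/mol barrier in electronic energy with zero-point energy above the separated molecules at ωB97M-V/def2-TZVP//B3LYP-D3(BJ)/def2-SVP in the gas phase. Enthalpy brings a 9.7 kcal/mol barrier in enthalpy above the separated molecules at ωB97M-V/def2-TZVP//B3LYP-D3(BJ)/def2-SVP in the gas phase.

The figure that governs how fast a step runs is the gap between the saddle point and the starting molecules, with heat and disorder counted in. The harmonic treatment gives a 22.4 kcal/mol barrier in free energy (harmonic, 1 atm) above the separated molecules at ωB97M-V/def2-TZVP//B3LYP-D3(BJ)/def2-SVP in the gas phase. Treating the low modes after Grimme gives a 23.5 kcal/mol barrier in free energy (low modes after Grimme, 1 atm) above the separated molecules at ωB97M-V/def2-TZVP//B3LYP-D3(BJ)/def2-SVP in the gas phase. Turning to the standard state, the harmonic treatment gives a 20.5 kcal/mol barrier in free energy (harmonic, 1 M) above the separated molecules at ωB97M-V/def2-TZVP//B3LYP-D3(BJ)/def2-SVP in the gas phase, and the low modes after Grimme give a 21.7 kcal/mol barrier in free energy (low modes after Grimme, 1 M) above the separated molecules at ωB97M-V/def2-TZVP//B3LYP-D3(BJ)/def2-SVP in the gas phase.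

Then the method itself can be swapped while the structures stay put. Side by side, with the saddle point and the minima on both sides kept as optimised at B3LYP-D3(BJ)/def2-SVP, the barrier in electronic energy above the separated molecules in the gas phase comes to 3.9 kcal/mol at B3LYP-D3(BJ)/def2-SVP, 8.5 kcal/mol at M06-2X/6-31G(d), 10.7 kcal/mol at M06-2X/def2-TZVP, 5.4 kcal/mol at PBE0-D3(BJ)/def2-TZVP and 9.3 kcal/mol at ωB97M-V/def2-TZVP. Taking them one at a time, set against B3LYP-D3(BJ)/def2-SVP, M06-2X/6-31G(d)//B3LYP-D3(BJ)/def2-SVP raises the barrier, counted from the separated molecules, by 4.6 kcal/mol, both in electronic energy in the gas phase. In the same comparison, set against B3LYP-D3(BJ)/def2-SVP, M06-2X/def2-TZVP//B3LYP-D3(BJ)/def2-SVP raises the barrier, counted from the separated molecules, by 6.8 kcal/mol, both in electronic energy in the gas phase. The remaining method completes the set: set against B3LYP-D3(BJ)/def2-SVP, PBE0-D3(BJ)/def2-TZVP//B3LYP-D3(BJ)/def2-SVP raises the barrier, counted from the separated molecules, by 1.6 kcal/mol, both in electronic energy in the gas phase.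

The surroundings come last. Going from the gas phase to a conductor-like polarizable continuum model of acetonitrile at B3LYP-D3(BJ)/def2-SVP, in electronic energy, raises the barrier, counted from the separated molecules, by 1.8 kcal/mol, and going from the gas phase to the SMD (solvation model based on density) continuum model of acetonitrile at B3LYP-D3(BJ)/def2-SVP, in electronic energy, raises the barrier, counted from the separated molecules, by 1.9 kcal/mol. A second solvent then comes in. Going from the gas phase to a conductor-like polarizable continuum model of toluene at B3LYP-D3(BJ)/def2-SVP, in electronic energy, moves the barrier, counted from the separated molecules, by 1.0 kcal/mol, which counts as about the same, and going from the gas phase to the SMD (solvation model based on density) continuum model of toluene at B3LYP-D3(BJ)/def2-SVP, in electronic energy, raises the barrier, counted from the separated molecules, by 1.6 kcal/mol.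

That leaves where the step leads. The path ends with a reaction energy in electronic energy between the minima at the two ends of the path at ωB97M-V/def2-TZVP//B3LYP-D3(BJ)/def2-SVP in the gas phase that comes to -43.0 kcal/mol. The same path also shows a reaction energy in electronic energy between the minima at the two ends of the path at B3LYP-D3(BJ)/def2-SVP in the gas phase that comes to -32.8 kcal/mol. The two sides show a reaction energy in electronic energy between the separate, relaxed molecules of the two sides at ωB97M-V/def2-TZVP//B3LYP-D3(BJ)/def2-SVP in the gas phase that comes to -52.6 kcal/mol. The blind forecast of -48.0 kcal/mol for the reaction energy in electronic energy between the separate, relaxed molecules of the two sides at ωB97M-V/def2-TZVP//B3LYP-D3(BJ)/def2-SVP in the gas phase was 4.6 kcal/mol too high.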